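`CCC/[C:5](C)=[S+:2]/[O-:1].COC[C:6]#[CH:8]`

Look at what stays the same in both reactions. One partner is identical, and here it is with its labels: `CCC/[C:5](C)=[S+:2]/[O-:1]`. C5 is double-bonded to S2, and S2 carries O1. The other partner is in each case a terminal alkyne, with a triple bond between C6 and C8 and a hydrogen on C8. Both reactions make the same two new bonds, C5-C6 and O1-C8. Count round the product and you get a ring of five atoms: C5, S2, O1, C8 and C6. C5-S2 drops to a single bond, and C6-C8 ends up drawn as a double bond.

So what differs? Only the group on C6. In `COC[C:6]#[CH:8]` that group is methoxymethyl, and in `CC(C)[C:6]#[CH:8]` it is isopropyl. Where does this put the change relative to the reacting atoms? Directly on one of them: C6 is an atom that gains a bond, while C8 keeps its hydrogen in both reactions.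

That leaves you with some open questions. What does this swap do to the barrier? Does the bond at C6 look different from one transition state to the other? And what about the second new bond, O1-C8?

Take the energies in order. The level is ωB97M-V/def2-TZVP//B3LYP-D3(BJ)/def2-SVP in the gas phase, the energies are given in electronic energy and a barrier is counted from the separated molecules, unless something else is named. Now set the two reactions side by side: from the methoxymethyl member to the isopropyl member the barrier in electronic energy above the separated molecules at ωB97M-V/def2-TZVP//B3LYP-D3(BJ)/def2-SVP in the gas phase goes up by 1.2 kcal/mol, from 24.9 kcal/mol to 26.1 kcal/mol.

Next, look inside each transition state. You need one definition for this: by bond order is meant the Wiberg bond order in the IAO basis, at B3LYP-D3(BJ)/def2-SVP. Begin with C5-C6, the bond made at the carbon that carries the group, then go on to O1-C8, the bond made at the carbon that carries the hydrogen. How do their distances and their progress compare across the pair? The two members are about the same in the C5-C6 distance, the O1-C8 distance, the share of its change in bond order that C5-C6 has made and the share of its change in bond order that O1-C8 has made, all at the transition state.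

Now ask a different question within each structure: which of the two new bonds has come further? C5-C6 and O1-C8 are about equally far along at the transition state of the methoxymethyl member. Turn to the other structure, and C5-C6 and O1-C8 are about equally far along at the transition state of the isopropyl member. And where on the path does the saddle point sit? The transition state is early in both members.

Where does the step end? At the two ring products you drew a moment ago, each with its group still on C6. Compare those end points with the starting molecules: the reaction energy in electronic energy between the separate, relaxed molecules of the two sides at ωB97M-V/def2-TZVP//B3LYP-D3(BJ)/def2-SVP in the gas phase for the methoxymethyl member, -48.9 kcal/mol, is lower than that for the isopropyl member, -45.3 kcal/mol.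

One question remains for you. How do the two barriers look with the method that supplied the geometries? The barrier in electronic energy above the separated molecules at B3LYP-D3(BJ)/def2-SVP in the gas phase for the methoxymethyl member, 15.1 kcal/mol, and that for the isopropyl member, 15.9 kcal/mol, are about the same.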